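Of the two bonds that have to break in this step, which gives way first? The reaction as drawn is `N#Cc1ccc(-c2cc[c:4]3c(c2)[c:1]([C:3](=[O:5])[O-:8])[n:7][o:10]3)cc1>>N#Cc1ccc(-c2cc[c:4]([O-:10])c([C:1]#[N:7])c2)cc1.[C:3](=[O:5])=[O:8]`. As drawn, from left to right, this step is a Kemp decarboxylation, in which a 1,2-benzisoxazole-3-carboxylate loses carbon dioxide as the N-O bond breaks, drawn as one step.

The carboxylate sits on a five-membered ring fused to a six-membered ring, and the six-membered ring carries a further ring bearing a cyano group. The five-membered ring holds C1, N7, O10 and C4, and C1 bears the carboxylate carbon C3. The drawing has the formal negative charge on O8. Two bonds break, C3-C1 and N7-O10, and the loss of N7-O10 opens the ring. C1-N7 rises to a triple bond, O8-C3 rises to a double bond, and the formal charge ends on O10 in the nitrile product.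

Do these changes pass over one saddle point, or does the path divide into stages? The path has a single stage, and its saddle point has a single imaginary frequency of 403i cm-1.

How far has each bond stretched there? The reactant end has a C3-C1 distance of 1.53 Å at the reactant end of the path and an N7-O10 distance of 1.41 Å. The optimised saddle structure has C3-C1 at 1.79 Å and N7-O10 at 2.11 Å at the transition state.

Distances alone leave the two bonds hard to compare, and bond orders give a common scale: by bond order is meant the Wiberg bond order in the IAO basis, by charge the IAO charge, at B3LYP-D3(BJ)/ma-def2-SVP (with p functions on hydrogen). The bond order of C3-C1 at the transition state, 0.51, is larger than that of N7-O10, 0.36. C3-C1 has covered 44% of the way to its product bond order at the transition state, and N7-O10 has covered 66% of the way to its product bond order. Along the path N7-O10 changes before C3-C1.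

Where does this place the saddle point between the two ends? On average the two breaking bonds stand at 55% of their change in bond order at the transition state, and the saddle point is central.

Has the negative charge begun to reach O10 at this point? The calculation finds a charge of -0.20 e on O10 at the reactant end of the path and a charge of -0.50 e on O10 at the transition state.

How high is the pass, and where does the step end? Unless the sentence names something else, read every energy as electronic energy at ωB97M-V/def2-TZVP on geometries from B3LYP-D3(BJ)/ma-def2-SVP (with p functions on hydrogen) in a conductor-like polarizable continuum model of acetonitrile and every barrier as measured from the reactant at its lowest located minimum; the geometries were optimised in that medium too. The climb comes out as a 27.7 kcal/mol barrier at ωB97M-V/def2-TZVP//B3LYP-D3(BJ)/ma-def2-SVP (with p functions on hydrogen) in a conductor-like polarizable continuum model of acetonitrile, in electronic energy, above the reactant at its lowest located minimum. The step closes with a reaction energy of -23.9 kcal/mol at ωB97M-V/def2-TZVP//B3LYP-D3(BJ)/ma-def2-SVP (with p functions on hydrogen) in a conductor-like polarizable continuum model of acetonitrile, in electronic energy, between the separate, relaxed molecules of the two sides.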